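`C/[CH:4]=[CH:3]/[CH:5]=[CH2:1].O=C1OC[CH:6]=[CH:8]1`

Both reactions use the same partner, the five-membered unsaturated lactone `O=C1[CH:8]=[CH:6]CO1`, and both use a diene with the same four-carbon backbone. In each, C1-C6 and C4-C8 are the two bonds that form, the reacting atoms make a ring of six atoms at the transition state, and the approach is exo. The methyl member reads `C/[CH:4]=[CH:3]/[CH:5]=[CH2:1].O=C1OC[CH:6]=[CH:8]1>>C[C@@H:4]1[CH:3]=[CH:5][CH2:1][C@H:6]2COC(=O)[C@@H:8]12`. What changes is the group on C4 of the diene: methyl in `[CH2:1]=[CH:5]/[CH:3]=[CH:4]/C`, trifluoromethyl in `[CH2:1]=[CH:5]/[CH:3]=[CH:4]/C(F)(F)F`. C4 is itself a reacting atom, the diene end that bonds to C8, the lactone carbon next to the carbonyl group. The swap therefore sits directly on an atom that takes on a new bond.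

What does this one swap do to the barrier? What does it do to the bond made at C4, and to the bond made at the other diene end? Where does each reaction end in energy?

A word on conventions: energies are given in electronic energy at ωB97M-V/def2-TZVP//B3LYP-D3(BJ)/def2-SVP in the gas phase, unless something else is named, and a barrier is counted from the separated molecules. For the barrier, the calculation finds that going from the methyl member to the trifluoromethyl member raises the barrier in electronic energy above the separated molecules at ωB97M-V/def2-TZVP//B3LYP-D3(BJ)/def2-SVP in the gas phase by 4.8 kcal/mol, from 19.1 kcal/mol to 23.9 kcal/mol.

Now the two transition states. For what comes next, the charges are IAO charges and the bond orders are of Wiberg's kind, in the IAO basis, at B3LYP-D3(BJ)/def2-SVP. The swapped group stands on C4. The bond to ask about at once is C4-C8, and then its companion C1-C6 at the unsubstituted methylene end. On how far these have come, the two members are about the same in the share of its change in bond order that C1-C6 has made, the share of its change in bond order that C4-C8 has made and the charge on C6, all at the transition state. As for the place of the saddle point along the path, the transition state is early in both members.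

Next the charge on the carbon that carries the swapped group. Here the charge on C4 at the transition state of the trifluoromethyl member, -0.17 e, is more negative than that at the transition state of the methyl member, -0.06 e. Its bonding partner on the lactone appears as C8 with a charge of -0.23 e at the transition state of the methyl member, and the other diene end as C1 with a charge of -0.26 e. The optimised saddle point with the fluorinated group has C8 with a charge of -0.21 e at the transition state of the trifluoromethyl member and C1 with a charge of -0.24 e.

Then the end of the step, the bicyclic lactones `C[C@@H]1C=CC[C@H]2COC(=O)[C@H]21` and `O=C1OC[C@@H]2CC=C[C@@H](C(F)(F)F)[C@H]12`. Between the two sides, the reaction energy in electronic energy between the separate, relaxed molecules of the two sides at ωB97M-V/def2-TZVP//B3LYP-D3(BJ)/def2-SVP in the gas phase for the methyl member, -41.9 kcal/mol, is higher than that for the trifluoromethyl member, -45.4 kcal/mol.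

How does the barrier comparison look with the energies of the method that supplied the geometries? There, the barrier in electronic energy above the separated molecules at B3LYP-D3(BJ)/def2-SVP in the gas phase for the trifluoromethyl member, 16.1 kcal/mol, is higher than that for the methyl member, 11.8 kcal/mol.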